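In `C/[N:3]=[C:9](\c1ccc(F)cc1)[O:6][c:2]1ccccc1>>C[N:3]([C:9](c1ccc(F)cc1)=[O:6])[c:2]1ccccc1` the bond to make is C2-N3 and the bond to break is C2-O6. As drawn, from left to right, this step is a Chapman rearrangement. The starting molecule is a phenyl imidate, and reactant and product are isomers, with no atom gained or lost. C9 carries three things as drawn: a para-fluorophenyl group, a double bond to N3 and a single bond to O6. N3 carries a methyl group beside that double bond. O6 links C9 to C2, and C2 is one carbon of an unsubstituted phenyl ring, bonded to O6 and to its two ring neighbours. The other five carbons of that ring each carry a hydrogen. The fluorine stands on the second ring, para to the carbon bonded to C9, and this ring takes no part in the bond changes. The methyl group stays on N3 throughout. C2-O6 breaks and C2-N3 forms, so the phenyl ring passes from oxygen to nitrogen, attached through the same carbon, C2. Two further bonds change between the labelled atoms. O6-C9 rises to a double bond, and C9-N3 drops to a single bond. The product is a tertiary amide: O6 is now a carbonyl oxygen bonded to C9 alone, and N3 now bears the methyl group, the phenyl ring and C9. Barriers from the reactant at its lowest located minimum, in electronic energy, in the gas phase, on geometries optimised at B3LYP-D3(BJ)/def2-SVP. The barrier of this step: 39.4 kcal/mol at B3LYP-D3(BJ)/def2-SVP; 40.3 kcal/mol at ωB97M-V/def2-TZVP; the move, +0.9 kcal/mol. Over 102 steps of the class, computed alike, that change has a median of +0.3 kcal/mol; its middle eight tenths run from -0.8 kcal/mol to +1.2 kcal/mol: this step lies inside that span. The class's median move, +0.3 kcal/mol, is small: what counts on a next step of this class computed alike is the allowance: the barrier at B3LYP-D3(BJ)/def2-SVP with the median added came within 1.1 kcal/mol of the barrier at ωB97M-V/def2-TZVP in eight of ten or more of these steps. This step's own sum, 39.7 kcal/mol, misses its barrier at ωB97M-V/def2-TZVP by 0.6 kcal/mol: within the allowance.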